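A discussion of this case can open with the frontier orbitals of the two molecules in `C1C[C:5](=[O+:8][O-:6])C1.N#CCC1([SH:1])CC1>>N#CCC1([S:1][C:5]2([O:8][OH:6])CCC2)CC1`, where partner A is `[O-:6][O+:8]=[C:5]1CCC1`, which bears C5, O6 and O8, and partner B is `N#CCC1([SH:1])CC1`, which bears S1 and H1. On the filled side, the calculation places the HOMO of partner A at -6.0 eV at B3LYP-D3(BJ)/def2-SVP and the HOMO of partner B at -6.9 eV at B3LYP-D3(BJ)/def2-SVP. On the empty side stand the LUMO of partner A at -1.9 eV at B3LYP-D3(BJ)/def2-SVP and the LUMO of partner B at 0.0 eV at B3LYP-D3(BJ)/def2-SVP. Which pairing of a filled with an empty orbital is the narrower? The gap from the HOMO of partner A to the LUMO of partner B at B3LYP-D3(BJ)/def2-SVP, 6.1 eV, is larger than the gap from the HOMO of partner B to the LUMO of partner A at B3LYP-D3(BJ)/def2-SVP, 5.0 eV.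

As drawn, from left to right, this step is an addition of the S-H bond of a single thiol molecule across a carbonyl oxide, computed in the gas phase.

The drawn structures give the bond changes. C5 belongs to a four-membered carbon ring and carries O8, which is bonded in turn to O6; O8 bears the formal positive charge and O6 the negative one. S1 sits on a carbon of a three-membered ring, and H1 sits on S1. That same ring carbon also holds a methylene arm ending in a cyano group. C5-S1 and O6-H1 are new bonds, S1-H1 breaks, and C5-O8 drops to a single bond.

What, then, does the saddle point look like, and how far has each bond come there? The optimised structure has lengths of 2.71 Å for C5-S1 and 1.51 Å for O6-H1 and 1.47 Å for S1-H1 at the transition state. For comparison, the breaking bond starts out as S1-H1 measuring 1.37 Å at the reactant end of the path. By bond order is meant the Wiberg bond order in the IAO basis, by charge the IAO charge, at B3LYP-D3(BJ)/def2-SVP. In these terms, the bond order of C5-S1 at the transition state, 0.22, and that of O6-H1, 0.24, are about the same. The drawn double bond of partner A stands at a C5-O8 bond order of 1.42 at the transition state.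

Do the two bonds to the migrating hydrogen move as a pair? Along the path O6-H1 and S1-H1 change together, and O6-H1 and S1-H1 are about equally far along at the transition state.

Where does this structure lie between the two ends? The saddle point is early, and the three forming and breaking bonds have made 22% of their change in bond order on average at the transition state. The step has a synchronicity of 0.98 at the transition state, and the path has a single stage.

Has charge passed from one molecule to the other by this point? The calculation assigns a net charge of 0.02 e on partner A at the transition state and a net charge of -0.02 e on partner B at the transition state.

How high is the climb? The setting, unless another is named: electronic energy, ωB97M-V/def2-TZVP//B3LYP-D3(BJ)/def2-SVP, the gas phase, with a barrier measured from the complex of the two partners. The saddle point stands at a barrier of 4.8 kcal/mol at ωB97M-V/def2-TZVP//B3LYP-D3(BJ)/def2-SVP in the gas phase, in electronic energy, above the complex of the two partners.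

What does it cost to bend each partner into shape? The electronic distortion energy of partner A at B3LYP-D3(BJ)/def2-SVP in the gas phase, 6.0 kcal/mol, and that of partner B, 5.3 kcal/mol, are about the same. Set against this cost is an electronic interaction energy of -23.8 kcal/mol between the two distorted partners at the transition state at B3LYP-D3(BJ)/def2-SVP in the gas phase.

Where does the step end? The path closes with a reaction energy of -37.7 kcal/mol at ωB97M-V/def2-TZVP//B3LYP-D3(BJ)/def2-SVP in the gas phase, in electronic energy, between the minima at the two ends of the path.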